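From `C=C[C:1]#[N+:6][O-:3].C/[CH:9]=[N:7]/C>>C=C[C:1]1=[N:6][O:3][C@H:9](C)[N:7]1C`, the new bonds to make are C1-N7 and O3-C9; C1-N6 drops to a double bond and N7-C9 drops to a single bond. As drawn, from left to right, this step is a 1,3-dipolar cycloaddition of a nitrile oxide to an imine. The nitrile oxide, `C=C[C:1]#[N+:6][O-:3]`, has a vinyl group on C1, a triple bond from C1 to N6, and O3 on N6, with the formal positive charge on N6 and the formal negative charge on O3. The imine, `C/[CH:9]=[N:7]/C`, has a methyl group and one hydrogen on C9 and a methyl group on N7. In the product, `C=C[C:1]1=[N:6][O:3][C@H:9](C)[N:7]1C`, the atoms C1, N6, O3, C9 and N7 make a ring of five, and neither formal charge is left. C9 is now a stereocentre, drawn with one defined configuration, and N7 carries three bonds to carbon. Barriers are told in electronic energy, at B3LYP-D3(BJ)/def2-SVP; the geometries are those optimised in the gas phase, and a solvent model enters by single-point energies on them; a barrier is counted from the separated molecules. For this step the calculation gives a barrier of 4.8 kcal/mol in the gas phase and of 6.8 kcal/mol in a conductor-like polarizable continuum model of acetonitrile: a change of +2.0 kcal/mol. With 73 steps of this class counted, the same change of medium shifts the barrier by +2.2 kcal/mol in the median, and by +0.6 kcal/mol to +3.2 kcal/mol in eight of ten; this step, itself counted, lies within that span. When a further step of the class is taken up, its barrier in the gas phase plus 2.2 kcal/mol stands for the one in the conductor-like model of acetonitrile; the margin that goes with the estimate is 1.6 kcal/mol, the span's greatest distance from the median; the margin is on the shift alone, not on how true the continuum model is; with 1.6 kcal/mol of margin on 2.2 kcal/mol, eight cases of ten share the sign of the shift, while its size runs from +0.6 kcal/mol to +3.2 kcal/mol. For the step at hand, 4.8 kcal/mol plus 2.2 kcal/mol gives 7.0 kcal/mol, and the calculation in the conductor-like model of acetonitrile has 6.8 kcal/mol; the two lie 0.2 kcal/mol apart, inside the margin; with nothing added the gap would be 2.0 kcal/mol.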